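`FC(F)C[C@:9]1([Cl:5])[N:4]=[N:2]1`

Look first at what sits on C9 in `FC(F)C[C@:9]1([Cl:5])[N:4]=[N:2]1>>FC(F)C[C:9][Cl:5].[N:4]#[N:2]`: the chlorine Cl5, a methylene group that carries a difluoromethyl end, and the two ring nitrogens N4 and N2. The step drawn here, read from left to right, is a loss of dinitrogen from a diazirine to a carbene.

The reactant `FC(F)C[C:9]1([Cl:5])[N:4]=[N:2]1` holds a small ring of three atoms, one carbon and two nitrogens. C9 is the ring carbon. It has four neighbours and bears no hydrogen. N4 and N2 are joined to each other by a double bond, and each of them is joined to C9 by a single bond. Neither nitrogen bears any group outside the ring. No formal charge is drawn on any atom. The two fluorine atoms sit on the end carbon of the side chain, and the methylene carbon stands between that end carbon and C9.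

One molecule stands on the left of the arrow and two on the right. Two bonds break, C9-N4 and C9-N2, and both are ring bonds. N4-N2 rises to a triple bond, and these two nitrogens now make up `N#N`, a separate molecule with nothing else attached. The other product, `FC(F)C[C:9][Cl:5]`, is an open chain, and its C9 now bears Cl5 and the methylene carbon and nothing else. C9-Cl5 is drawn as a single bond on both sides of the arrow. The side chain with its two fluorines is drawn the same on both sides as well.

In this class one molecule passes through the saddle point; level, geometries and harmonic frequencies: B3LYP-D3(BJ)/def2-SVP, gas phase; both barriers count from the reactant at its lowest located minimum. Zero-point energy is what a molecule's vibrations keep at absolute zero; a barrier takes in its change from starting point to saddle point. In electronic energy 34.7 kcal/mol, with zero-point energy 32.4 kcal/mol: this reaction's correction comes to -2.3 kcal/mol. Over 53 counted reactions of the class: a median of -2.0 kcal/mol, -2.4 kcal/mol to -1.7 kcal/mol for four in five. Among these reactions a correction of -2.0 kcal/mol brought the electronic barrier to the one with zero-point energy, within a margin of 0.4 kcal/mol, in at least four cases in five. What the median correction gives here, 32.7 kcal/mol, misses the computed 32.4 kcal/mol by 0.3 kcal/mol: inside the margin.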